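The forecaster could see the two structures, the bonds that change, the level of theory and the medium, and it saw no number of the calculation. The reaction as drawn is `C[CH:5]=[C:3](O)O.C[C:6](C)=[CH2:7]>>C[CH:5]1[C:3](O)(O)[CH2:7][C:6]1(C)C`. In it, partner A is `[CH2:7]=[C:6](C)C`, which bears C6 and C7, and partner B is `C[CH:5]=[C:3](O)O`, which bears C3 and C5. C3 carries two hydroxyl groups and a double bond to C5, and C5 carries a methyl group. C6 carries two methyl groups and a double bond to C7, a methylene end. The bonds C6-C5 and C7-C3 form, C3-C5 and C6-C7 each drop to a single bond, and the product contains a ring of four carbon atoms.

The forecaster reasoned that a concerted synchronous closure of two double bonds would be electronically disfavoured, so it expected one new bond to run well ahead of the other. The substituents were thought to decide which one. The forecaster reasoned that C7-C3 would pair the unsubstituted methylene end with the oxygen-bearing carbon, while C6-C5 would have to join two substituted carbons. It expected those two substituted carbons to hold C6-C5 back, and it thought that C6 would tolerate tertiary character during the closure of C7-C3. At the transition state, C7-C3 should therefore be close to a formed bond, and C6-C5 should still be long. The forecaster judged both partners to be electron-rich, and it reasoned that no strong donor-acceptor polarization would lower the barrier. It thought the four-centre geometry unfavourable in itself. The forecaster concluded that a transition state with one bond developed and the other only beginning would be central.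

The energies come next, and energies are given in electronic energy at ωB97M-V/def2-TZVP//B3LYP-D3(BJ)/def2-SVP in the gas phase, unless something else is named, and a barrier is counted from the complex of the two partners. The ring closure as a whole carries a reaction energy in electronic energy between the minima at the two ends of the path at ωB97M-V/def2-TZVP//B3LYP-D3(BJ)/def2-SVP in the gas phase that comes to -16.3 kcal/mol. Among the frontier orbitals of the two partners, the gap from the HOMO of partner B to the LUMO of partner A at B3LYP-D3(BJ)/def2-SVP, 6.0 eV, is smaller than the gap from the HOMO of partner A to the LUMO of partner B at B3LYP-D3(BJ)/def2-SVP, 7.6 eV. The cost of reaching the saddle point can be divided between the partners and their mutual interaction: the 20.3 kcal/mol of electronic energy to distort partner A, the 18.8 kcal/mol of electronic energy to distort partner B and the electronic interaction energy of 18.0 kcal/mol between them add up to the barrier of 57.1 kcal/mol in electronic energy above the separated molecules at B3LYP-D3(BJ)/def2-SVP in the gas phase. Comparing the two partners, the electronic distortion energy of partner A at B3LYP-D3(BJ)/def2-SVP in the gas phase, 20.3 kcal/mol, is larger than that of partner B, 18.8 kcal/mol. The climb that matters here comes out as a 67.6 kcal/mol barrier in electronic energy above the complex of the two partners at ωB97M-V/def2-TZVP//B3LYP-D3(BJ)/def2-SVP in the gas phase. The blind forecast of 38.0 kcal/mol for the barrier in electronic energy above the complex of the two partners at ωB97M-V/def2-TZVP//B3LYP-D3(BJ)/def2-SVP in the gas phase lies 29.6 kcal/mol under the calculated value.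

The saddle point itself has a single imaginary frequency of 1226i cm-1, and along the path the bonds change in one stage. What remains is its geometry, taken one forming bond at a time. The path holds a C6-C5 distance of 1.57 Å at the product end of the path and a C6-C5 distance of 2.12 Å at the transition state. The forecast of 2.35 Å for C6-C5 is 0.23 Å longer than the calculated value. The second forming bond appears in the optimised structures with a C7-C3 distance of 1.55 Å at the product end of the path and a C7-C3 distance of 2.25 Å at the transition state. On this distance, the forecast of 2.05 Å for C7-C3 is 0.20 Å shorter than the calculated value.

How far has the electronic reorganisation gone at the saddle point? For this question, by bond order is meant the Wiberg bond order in the IAO basis, by charge the IAO charge, at B3LYP-D3(BJ)/def2-SVP. Charge passes between the two molecules: partner B has given up 0.19 e of charge at the transition state, and partner A has taken up 0.19 e of charge at the transition state. The bonds that form stand at a C6-C5 bond order of 0.39 at the transition state and a C7-C3 bond order of 0.25. The other two bonds that change stand at a C6-C7 bond order of 1.20 and a C3-C5 bond order of 1.10. Expressed as progress, C6-C5 has covered 41% of the way to its product bond order, and C7-C3 has covered 26% of the way to its product bond order. The forecast that C7-C3 would run ahead does not hold: C6-C5 leads. The two forming bonds have made 34% of their change in bond order on average. The blind forecast that the transition state would be central does not hold: the transition state is early.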